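Which bonds have to be made and broken in `C[S:8]C.N#Cc1ccc([C:7](=[O:6])[O:4][OH:2])cc1>>C[S:8](C)=[O:2].N#Cc1ccc([C:7]([OH:6])=[O:4])cc1`, and how high is the barrier of this step?

The step drawn here, read from left to right, is an oxidation of a sulfide or thiophene at sulfur by a peracid.

Start with the bonds, named by their labels. S8-O2 forms and H2-O6 forms: those are the two new bonds. O2-H2 breaks and O2-O4 breaks: those are the two bonds lost. Two further bonds stay in place and change their order, as drawn: O4-C7 rises to a double bond and C7-O6 drops to a single bond. All six belong to the same step.

Now the molecules that carry these atoms. The sulfide is dimethyl sulfide, `C[S:8]C`: S8 stands between two methyl groups and holds two single bonds to carbon. The peracid is `N#Cc1ccc([C:7](=[O:6])[O:4][OH:2])cc1`, a benzene ring with a cyano group on one carbon and the peracid group at the para position. In that group C7 is joined to the ring, bears O6 by a double bond and bears O4 by a single bond. O4 is joined to O2, and O2 carries H2. The atom O2 therefore has two neighbours, O4 and H2, gives up both and takes S8 as its new partner. H2 passes from O2 to O6, from one oxygen of the peracid group to another. The methyl groups, the ring and the cyano group change none of their bonds.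

What is new in the products is this: S8 in dimethyl sulfoxide, `C[S:8](C)=[O:2]`, bears O2, drawn with a double bond, beside its two methyl groups, and C7 in `N#Cc1ccc([C:7](=[O:4])[OH:6])cc1` bears doubly bonded O4 and an O6 that carries H2, a carboxylic acid group.

Both barriers are electronic energies in the gas phase, counted from the complex of the two partners, on geometries from B3LYP-D3(BJ)/def2-SVP. From the separated molecules this step's barrier at B3LYP-D3(BJ)/def2-SVP reads 1.6 kcal/mol; they first bind to a complex 9.1 kcal/mol below them, and from that complex the barriers here are counted. The depth of the complex is no sharp number here: in a double-zeta basis close partners borrow each other's basis functions, and that lowers both the complex and the transition state by a few kcal/mol against the separated molecules. Between B3LYP-D3(BJ)/def2-SVP and B3LYP-D3(BJ)/def2-TZVP this step's barrier moves by -3.1 kcal/mol: from 10.7 kcal/mol to 7.6 kcal/mol. Among the 75 steps of its class computed alike the median move is -3.3 kcal/mol; between -4.7 kcal/mol and -2.0 kcal/mol lie eight of ten: this step lies inside that span. A next step of this class computed alike: its barrier at B3LYP-D3(BJ)/def2-SVP plus the class's median, give or take 1.4 kcal/mol, is what to expect at B3LYP-D3(BJ)/def2-TZVP: it held in eight of ten or more of these steps. On this step itself 10.7 kcal/mol with the median added gives 7.4 kcal/mol, 0.2 kcal/mol from the 7.6 kcal/mol at B3LYP-D3(BJ)/def2-TZVP: within that allowance; without the median added the miss is 3.1 kcal/mol; this step is itself among the 75 steps counted.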